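`CC(=O)[C:3]#[N+:5][O-:8].C[C:4](c1ncco1)=[O:2]`

An acetyl group sits on C3 of the nitrile oxide `CC(=O)[C:3]#[N+:5][O-:8]`, next to the C3-N5 triple bond; N5 carries a formal positive charge and the terminal O8 a formal negative charge. The partner `C[C:4](c1ncco1)=[O:2]` is a ketone: its carbonyl carbon C4 bears a methyl group and an oxazole ring, joined through the ring carbon that lies between the ring nitrogen and the ring oxygen. The product is `CC(=O)[C:3]1=[N:5][O:8][C@@:4](C)(c2ncco2)[O:2]1`. The step drawn here, read from left to right, is a 1,3-dipolar cycloaddition of a nitrile oxide to a carbonyl group. The product side has two new bonds, C3-O2 and O8-C4. The C3-N5 triple bond drops to a double bond, and the O2-C4 carbonyl double bond drops to a single bond. The atoms C3, N5, O8, C4 and O2 make up a five-membered ring of two carbons, two oxygens and one nitrogen. The formal charges on N5 and O8 are gone, and the product is drawn with no charges. In the product C4 carries four different groups: O2, O8, the methyl group and the oxazole ring. It is a stereocentre, drawn with one configuration. The energies are electronic, in the gas phase; both levels are run on one set of geometries, from B3LYP-D3(BJ)/def2-SVP; a reaction energy is the difference between the separate, relaxed molecules of the two sides. For this step the calculation gives a reaction energy of -35.4 kcal/mol at M06-2X/def2-TZVP and of -37.7 kcal/mol at ωB97M-V/def2-TZVP; that is a shift of -2.3 kcal/mol. Within the class, over 73 counted steps, the median shift is -2.1 kcal/mol, with eight of ten between -2.7 kcal/mol and -1.2 kcal/mol; among those counted, this step lies inside that span. For a further step of this class, the reaction energy at ωB97M-V/def2-TZVP is estimated as the one at M06-2X/def2-TZVP less 2.1 kcal/mol, give or take 0.9 kcal/mol, that span's farthest reach from its median; such a margin covers the move from one level to the other and says nothing of the error left at the second. This step by the rule: -35.4 kcal/mol less 2.1 kcal/mol comes to -37.5 kcal/mol; at ωB97M-V/def2-TZVP the calculation gives -37.7 kcal/mol; the two values lie 0.2 kcal/mol apart, inside the margin.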